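In the alcohol `FC(F)[CH2:3][OH:8]`, C3 bears the hydroxyl oxygen O8 and a difluoromethyl group. In the imine `C/[N:7]=[CH:6]/c1ccccc1Cl`, C6 carries a chlorophenyl ring and N7 carries a methyl group. The step as drawn is `FC(F)[CH2:3][OH:8].C/[N:7]=[CH:6]/c1ccccc1Cl>>FC(F)[CH:3]=[O:8].C[NH:7][CH2:6]c1ccccc1Cl`. The step drawn here, read from left to right, is an uncatalysed transfer of two hydrogens from an alcohol to an imine. The bonds H3-C3 and O8-H8 break, and the bonds H3-C6 and H8-N7 form. C3-O8 rises to a double bond and C6-N7 drops to a single bond.

The forecaster reasoned that two strong sigma bonds to hydrogen would have to break with no metal or acid to polarize the partners. It reasoned that the two fluorines should make the hydroxyl hydrogen more acidic and should make C3 a poorer hydride donor. The forecaster expected the aryl ring on C6 to help a little. On the energy of the whole step, the forecaster expected the fluorinated aldehyde to be destabilized, so the oxidation should be unfavorable. It also expected the reduction of the conjugated imine to give back less energy because conjugation would be lost. The forecaster concluded that the step should be uphill on balance.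

A barrier is a number only once its terms are fixed. The setting, unless another is named: electronic energy, ωB97M-V/def2-TZVP//B3LYP-D3(BJ)/def2-SVP, the gas phase, with a barrier measured from the separated molecules. The calculation gives a 29.3 kcal/mol barrier in electronic energy above the separated molecules at ωB97M-V/def2-TZVP//B3LYP-D3(BJ)/def2-SVP in the gas phase. On the height of this saddle point, the blind forecast of 38.0 kcal/mol for the barrier in electronic energy above the separated molecules at ωB97M-V/def2-TZVP//B3LYP-D3(BJ)/def2-SVP in the gas phase lies 8.7 kcal/mol over the calculated value.

Two partners offer a second zero in the complex they form, and from that complex the calculation finds a 37.6 kcal/mol barrier in electronic energy above the complex of the two partners at ωB97M-V/def2-TZVP//B3LYP-D3(BJ)/def2-SVP in the gas phase. The two zeros can also be compared directly. Counted from the complex of the two partners the barrier in electronic energy at B3LYP-D3(BJ)/def2-SVP in the gas phase is 11.5 kcal/mol higher than counted from the separated molecules. The depth of the complex is no sharp number here: in a double-zeta basis close partners borrow each other's basis functions, and that lowers both the complex and the transition state by a few kcal/mol against the separated molecules.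

The next variable is the method applied to fixed structures. Keeping the structures of the saddle point and of the minima on both sides as B3LYP-D3(BJ)/def2-SVP gave them, the barrier in electronic energy above the separated molecules in the gas phase is 18.9 kcal/mol at B3LYP-D3(BJ)/def2-SVP, 23.3 kcal/mol at ωB97X-D/def2-SVP, 27.6 kcal/mol at ωB97X-D/def2-TZVP and 29.3 kcal/mol at ωB97M-V/def2-TZVP. In electronic energy in the gas phase, the change from B3LYP-D3(BJ)/def2-SVP to ωB97X-D/def2-SVP//B3LYP-D3(BJ)/def2-SVP raises the barrier, counted from the separated molecules, by 4.4 kcal/mol. Likewise, in electronic energy in the gas phase, the change from B3LYP-D3(BJ)/def2-SVP to ωB97X-D/def2-TZVP//B3LYP-D3(BJ)/def2-SVP raises the barrier, counted from the separated molecules, by 8.7 kcal/mol.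

The medium comes last, with two continuum models for each of two solvents. Acetonitrile is the first of them. The barrier, counted from the separated molecules, moves by 0.1 kcal/mol on the way from the gas phase into a conductor-like polarizable continuum model of acetonitrile, at B3LYP-D3(BJ)/def2-SVP, in electronic energy: the two values count as about the same; the barrier, counted from the separated molecules, moves by 0.1 kcal/mol on the way from the gas phase into the SMD (solvation model based on density) continuum model of acetonitrile, at B3LYP-D3(BJ)/def2-SVP, in electronic energy: the two values count as about the same. Toluene is the second. The barrier, counted from the separated molecules, moves by 0.2 kcal/mol on the way from the gas phase into a conductor-like polarizable continuum model of toluene, at B3LYP-D3(BJ)/def2-SVP, in electronic energy: the two values count as about the same; the barrier, counted from the separated molecules, moves by 0.3 kcal/mol on the way from the gas phase into the SMD (solvation model based on density) continuum model of toluene, at B3LYP-D3(BJ)/def2-SVP, in electronic energy: the two values count as about the same.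

There remains the question of where the step leads. The calculation assigns the step a 5.3 kcal/mol reaction energy in electronic energy between the separate, relaxed molecules of the two sides at ωB97M-V/def2-TZVP//B3LYP-D3(BJ)/def2-SVP in the gas phase. The path has a 6.5 kcal/mol reaction energy in electronic energy between the minima at the two ends of the path at ωB97M-V/def2-TZVP//B3LYP-D3(BJ)/def2-SVP in the gas phase. It also shows a 7.3 kcal/mol reaction energy in electronic energy between the minima at the two ends of the path at B3LYP-D3(BJ)/def2-SVP in the gas phase. The blind forecast of 4.0 kcal/mol for the reaction energy in electronic energy between the separate, relaxed molecules of the two sides at ωB97M-V/def2-TZVP//B3LYP-D3(BJ)/def2-SVP in the gas phase lies 1.3 kcal/mol under the calculated value and counts as a hit.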